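`COC[N:7]=[N+:3]=[N-:8].C/[CH:9]=[CH:4]/C1OCCO1`

What barrier does the step below have at each of three levels of theory, on structures from one optimisation?

The ring in which the bonds change runs through N7, N3, N8, C4 and C9 of `COC[N:7]=[N+:3]=[N-:8].C/[CH:9]=[CH:4]/C1OCCO1>>COC[N:7]1[N:3]=[N:8][C@H:4](C2OCCO2)[C@H:9]1C`, and at the saddle point these reacting atoms form a ring of five atoms. The step drawn here, read from left to right, is a 1,3-dipolar cycloaddition of an azide to an alkene.

On the left, the azide carries a methoxymethyl group on N7, with a positive formal charge on N3 and a negative one on N8. In the alkene, C9 bears a methyl group and C4 bears a five-membered ring that holds two oxygen atoms. Two bonds form: N7-C9 and N8-C4. N7-N3 drops to a single bond, and C9-C4 drops to a single bond. The three chains and rings on the outside are carried through unchanged. The product therefore holds a five-membered ring of N7, N3, N8, C4 and C9, and it has no formal charges.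

Two questions are open. How high does the saddle point lie above the separated molecules, and what does the reaction energy come to? How far does the barrier differ from level to level?

The saddle point and the minima on both sides were optimised at B3LYP-D3(BJ)/def2-SVP. Each other level is a single point on those structures.

Energies are given in electronic energy at B3LYP-D3(BJ)/def2-SVP in the gas phase and a barrier is counted from the separated molecules, unless something else is named. The calculation gives a 10.9 kcal/mol barrier in electronic energy above the separated molecules at B3LYP-D3(BJ)/def2-SVP in the gas phase. Across the whole step there is a reaction energy that comes to -34.7 kcal/mol in electronic energy between the separate, relaxed molecules of the two sides at B3LYP-D3(BJ)/def2-SVP in the gas phase.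

The single points start with M06-2X/6-311+G(d,p). Here the step has a 17.2 kcal/mol barrier in electronic energy above the separated molecules at M06-2X/6-311+G(d,p)//B3LYP-D3(BJ)/def2-SVP in the gas phase. Its two ends are separated by a reaction energy that comes to -37.0 kcal/mol in electronic energy between the separate, relaxed molecules of the two sides at M06-2X/6-311+G(d,p)//B3LYP-D3(BJ)/def2-SVP in the gas phase. Set against B3LYP-D3(BJ)/def2-SVP, M06-2X/6-311+G(d,p)//B3LYP-D3(BJ)/def2-SVP raises the barrier, counted from the separated molecules, by 6.3 kcal/mol; both barriers are in electronic energy in the gas phase.

The second single point uses ωB97X-D/def2-SVP. On the same structures the step now has a 14.9 kcal/mol barrier in electronic energy above the separated molecules at ωB97X-D/def2-SVP//B3LYP-D3(BJ)/def2-SVP in the gas phase. Its two ends are separated by a reaction energy that comes to -41.5 kcal/mol in electronic energy between the separate, relaxed molecules of the two sides at ωB97X-D/def2-SVP//B3LYP-D3(BJ)/def2-SVP in the gas phase. Set against B3LYP-D3(BJ)/def2-SVP, ωB97X-D/def2-SVP//B3LYP-D3(BJ)/def2-SVP raises the barrier, counted from the separated molecules, by 4.0 kcal/mol; both barriers are in electronic energy in the gas phase.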